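Which bonds have to be made and broken in `COC(OC)/[CH:8]=[CH:7]/[O:9][CH2:5][CH:4]=[CH2:6]>>COC(OC)[C@@H:8]([CH2:6][CH:4]=[CH2:5])[CH:7]=[O:9]`? C8-C6 forms and O9-C5 breaks. Every other pair of bonded atoms stays bonded.

What happens to the double bonds? In the reactant, C8 and C7 share one double bond, and C4 and C6 share the other. C7 carries O9, O9 carries C5, and C5 carries C4, so the atoms run in one chain from C8 to C6, six atoms long, with a double bond at each end. C8-C7 drops to a single bond, and C4-C6 drops to a single bond. C7-O9 rises to a double bond, and C5-C4 rises to a double bond.

What does that make of the structure? C7 and O9 now belong to an aldehyde group. C5 is a methylene end, doubly bonded to C4, while C6, the methylene end of the reactant, is now the carbon bonded to C8. The allyl group has thus changed the end by which it is attached. C8 carries hydrogen, C7, C6 and the carbon with the two methoxy groups, so it is a stereocentre in the product. The carbon with the two methoxy groups takes no part in the bond changes. The whole change is a Claisen rearrangement.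

What shape do the reacting atoms take on the way? At the saddle point, C8, C7, O9, C5, C4 and C6 form a ring of six atoms, a chair. All six bond changes belong to this one step.

How high does that saddle point stand?

No structure was relaxed in a solvent: each number there rests on single points at the gas-phase geometries and is set against the gas phase; energies are electronic, at B3LYP-D3(BJ)/def2-SVP, the barrier counted from the minimum at the reactant end of the path; 0.5 kcal/mol or less counts as about the same. The calculation finds a barrier of 26.1 kcal/mol in the gas phase for this rearrangement.

In the conductor-like model acetonitrile lowers the barrier by 0.9 kcal/mol and toluene lowers it by 0.5 kcal/mol: the second counts as about the same as in the gas phase. In SMD acetonitrile lowers the barrier by 0.9 kcal/mol and toluene lowers it by 0.5 kcal/mol: the second counts as about the same as in the gas phase. Which of the two continuum models is used, the conductor-like one or SMD, moves the barrier by no more than 0.5 kcal/mol for either solvent.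

Charges are IAO charges. The labelled atoms are the six of the chain C8, C7, O9, C5, C4 and C6 as drawn, where C8-C6 forms, O9-C5 breaks, C7-O9 rises to a double bond, C5-C4 rises to a double bond, C8-C7 drops to a single bond and C4-C6 drops to a single bond. At the transition state the labelled atoms bear 0.14 e more charge, signs aside, than at the reactant end of the path. In every 100 steps computed alike whose labelled atoms bear over 0.10 e more charge, signs aside, at the transition state, acetonitrile in the conductor-like model lowers the barrier in 64, raises it in 16 and leaves it about the same in 20: this step belongs to the 64 with the lower barrier; in SMD acetonitrile lowers this step's barrier.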